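The problem as it is set: for the rearrangement `[H]/[N:4]=[C:6](\[O:2][CH:10]=[O:3])[CH:8]=[O:9]>>[OH:9][C@@H:8]([O:3][CH:10]=[O:2])[C:6]#[N:4]`, how high is the barrier above the reactant, and where between the two sides does the saddle point stand? The convention for the answer comes next. The energies at ωB97X-D3/def2-TZVP are electronic energies in the gas phase, each side as the set optimised it: the energies and the saddle point come from the data set of Grambow, Pattanaik and Green, which checked that the motion of the imaginary mode fits the bonds that change and reports no path followed down from the saddle point. Ours, at B3LYP-D3(BJ)/def2-SVP on the set's geometries, are the bond orders (Wiberg, IAO basis), the IAO charges and any energy named at that level.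

What has to be known before anything else is which bonds change. In the reactant, C6 carries the imine nitrogen N4 with H4, the formate oxygen O2 and the aldehyde carbon C8. In the product, the former H4 sits on O9, the formate group hangs on C8 through O3, and C6 and N4 are a cyano group. So N4-H4 breaks and C6-O2 breaks, while O9-H4 forms and O3-C8 forms. The reacting atoms form a ring of eight atoms at the transition state.

What would one say from the structures alone? The forecaster reasoned that several heavy-atom bonds change at once in a compact arrangement with nothing to stabilise charge, and it expected a high barrier. The forecaster thought that C6-O2 should be clearly stretched but not gone, since the cyano group was expected to form as that bond departs. It pictured H4 as partly transferred, with N4-H4 expected to be elongated.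

How high, then? The calculation gives a 53.4 kcal/mol barrier above the reactant. The blind forecast of 48.0 kcal/mol for the barrier was 5.4 kcal/mol too low. For the balance between the two sides it finds a reaction energy of -2.5 kcal/mol. The way back has a 55.9 kcal/mol reverse barrier above the product.

Where is the hydrogen at the saddle point? The optimised structure has N4-H4 at 2.01 Å at the transition state and O9-H4 at 1.01 Å. On the bond to nitrogen: the forecast of 1.30 Å for N4-H4 was 0.71 Å too short. And the formate group? There the geometry shows C6-O2 at 1.53 Å and O3-C8 at 2.14 Å. The forecast of 1.95 Å for C6-O2 was 0.42 Å too long. How far has each pair come in bond order? N4-H4 stands at 88% of its change in bond order, and C6-O2 stands at 31% of its change in bond order. O9-H4 is further along than O3-C8 at the transition state. What remains is the position overall: on average the four forming and breaking bonds stand at 58% of their change in bond order at the transition state.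

The answer: a barrier of 53.4 kcal/mol above the reactant at ωB97X-D3/def2-TZVP; a central transition state.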